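The bonds to be made and broken, named by their atom labels, can be read from `Br[C:1](=[CH2:8])[CH:4]=[O:5].CO[C:9](OC)=[CH2:3]>>CO[C:9]1(OC)[CH2:8][C:1](Br)=[CH:4][O:5][CH2:3]1`. As drawn, from left to right, this step is a hetero-Diels-Alder reaction of a heterodiene with an alkene. The heterodiene is `[CH2:8]=[C:1](Br)[CH:4]=[O:5]`, an aldehyde built on the chain C8, C1, C4, O5: the double bonds C8-C1 and C4-O5 flank the single bond C1-C4, and a bromine atom sits on C1. The alkene is `[CH2:3]=[C:9](OC)OC`, in which C9 carries two methoxy groups and C3 is a methylene end. The product `CO[C:9]1(OC)[CH2:3][O:5][CH:4]=[C:1](Br)[CH2:8]1` is one molecule, a six-membered ring of five carbons and one oxygen. Two bonds form. The new bond C8-C9 joins the methylene end of the heterodiene to the carbon with the two methoxy groups, and the new bond O5-C3 joins the carbonyl oxygen to the methylene end of the alkene. The drawing pairs the atoms in this one sense: the substituted carbon C9 is bonded to the carbon end of the heterodiene, the unsubstituted C3 to its oxygen end. C8-C1 drops to a single bond, C4-O5 drops to a single bond, and C9-C3 drops to a single bond. C1-C4 rises to a double bond, the one double bond of the ring. The carbonyl group is gone from the product side, where O5 is an ether oxygen and C9 a ketal carbon. A reaction energy here is the product side's energy less the reactant side's, taken between the separate, relaxed molecules of the two sides; in this class two molecules become one; the level is B3LYP-D3(BJ)/def2-SVP in the gas phase, for geometries and harmonic frequencies too; free energies are for ideal gases at 298.15 K, each species at 1 atm. The correction of this step is +20.0 kcal/mol: its reaction energy is -29.6 kcal/mol in electronic energy and -9.6 kcal/mol in free energy. By itself the entropy term is +16.1 kcal/mol: of two molecules' translation and rotation only one molecule's is left in the product; the remaining +3.9 kcal/mol of the correction comes from zero-point energy and thermal enthalpy. Taking every class together, over 22,021 computed steps in which two molecules become one, none larger than 28 non-hydrogen atoms, the median correction is +18.1 kcal/mol, four in five from +16.1 kcal/mol to +19.7 kcal/mol; a step of an unknown class can go by this: add 18.1 kcal/mol to its electronic reaction energy, give or take 2.0 kcal/mol. That margin comes from the classes counted, most of them cycloadditions, and does not hold for every class: many steps that join two molecules add only about 15 kcal/mol. Counting this class alone, 174 steps give a median correction of +19.1 kcal/mol, four in five between +18.3 kcal/mol and +19.8 kcal/mol; this step's own correction lies over that range. To estimate the reaction energy in free energy of a further step of this class, add 19.1 kcal/mol to its electronic reaction energy and allow 0.8 kcal/mol, as far as that range reaches from the median; neither margin says how accurate a reaction energy is at this level: each measures the spread of the correction. Worked on this step, the rule by the count of molecules gives -11.5 kcal/mol; computed: -9.6 kcal/mol; 1.9 kcal/mol apart, inside the count's margin of 2.0 kcal/mol. The class's rule, worked likewise: -29.6 kcal/mol plus 19.1 kcal/mol gives -10.5 kcal/mol, 0.9 kcal/mol from the computed -9.6 kcal/mol, outside the class's margin of 0.8 kcal/mol; of the two the class's rule lands nearer.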